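A: The forecaster thought of a sigmatropic shift as soon as it saw the structures: an allylic imidate would pass into an amide through one cyclic transition state.

B: What does the drawing itself commit us to?

A: The reactant is `[CH2:8]=[C:7]([CH2:2][O:5][C:9](=[NH:6])C(F)(F)F)[Si](C)(C)C` and the product is `[CH2:2]=[C:7]([CH2:8][NH:6][C:9](=[O:5])C(F)(F)F)[Si](C)(C)C`. The trimethylsilyl group stands on C7 and the trifluoromethyl group on C9. N6-C8 forms and O5-C2 breaks. C9-O5 rises to a double bond and N6-C9 drops to a single bond. C2-C7 rises to a double bond and C7-C8 drops to a single bond.

B: What look of the transition state was guessed from that?

A: The forecaster reasoned that a large driving force would pull the transition state toward the reactant side, and that such shifts should still be fairly synchronous. The forecaster concluded that the transition state should be central.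

B: And the two bonds that form and break?

A: The forecaster reasoned that silicon would stabilise positive charge developing at C2 as the bond to O5 stretches, which is probably mistaken, since the C-Si bond at C7 lies roughly in the plane of the allyl unit and overlaps poorly with the emptying orbital at C2. The forecaster inferred that O5-C2 should be somewhat advanced and that N6-C8 should be somewhat longer.

B: How high should the climb be?

A: The forecaster thought that the trifluoromethyl group would make the nitrogen a weaker nucleophile and raise the barrier slightly. It expected the supposed silyl assistance to cancel that roughly, and it judged that the barrier should sit in the usual range for such rearrangements in the gas phase.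

B: Now the saddle point, a chair of six atoms. Start with the bond that breaks.

A: The calculation has an O5-C2 distance of 1.45 Å at the reactant end of the path and then an O5-C2 distance of 2.01 Å at the transition state. The forecast of 2.00 Å for O5-C2 came out 0.01 Å too short, which counts as a hit.

B: The bond that forms?

A: The optimised saddle point holds an N6-C8 distance of 2.22 Å, and the path ends at an N6-C8 distance of 1.45 Å at the product end of the path. The blind forecast of 2.10 Å for N6-C8 at the transition state came out 0.12 Å too short, which counts as a hit. For the next question, the bond orders are of Wiberg's kind, in the IAO basis and the charges are IAO charges, at B3LYP-D3(BJ)/def2-SVP.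

B: So how far has each of the two come?

A: O5-C2 stands at 60% of its change in bond order at the transition state, and N6-C8 stands at 31% of its change in bond order. The saddle point has a bond order of 0.36 for O5-C2 beside a bond order of 0.30 for N6-C8. Around C9 the same structure has a bond order of 1.39 for C9-O5 and a bond order of 1.55 for N6-C9. Around C7 it has a bond order of 1.41 for C2-C7 and a bond order of 1.50 for C7-C8.

B: And the two bonds taken as a pair?

A: On average the two forming and breaking bonds stand at 45% of their change in bond order, and the path has a synchronicity of 0.67 at the transition state. O5-C2 is further along than N6-C8 at the transition state. Along the path O5-C2 changes before N6-C8, and along the path the bonds change in one stage. The blind forecast that the transition state would be central holds: this is a central transition state.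

B: Then the energies. What is the convention?

A: What follows is electronic energy at ωB97M-V/def2-TZVP on geometries from B3LYP-D3(BJ)/def2-SVP in the gas phase wherever nothing else is named, with each barrier counted from the reactant at its lowest located minimum. The step as a whole carries a -20.5 kcal/mol reaction energy in electronic energy between the separate, relaxed molecules of the two sides at ωB97M-V/def2-TZVP//B3LYP-D3(BJ)/def2-SVP in the gas phase.

B: Does the medium matter for the climb?

A: Going from the gas phase to the SMD (solvation model based on density) continuum model of acetonitrile at B3LYP-D3(BJ)/def2-SVP, in electronic energy, moves the barrier, counted from the reactant at its lowest located minimum, by 0.4 kcal/mol, which counts as about the same. Likewise, going from the gas phase to the SMD (solvation model based on density) continuum model of toluene at B3LYP-D3(BJ)/def2-SVP, in electronic energy, moves the barrier, counted from the reactant at its lowest located minimum, by 0.7 kcal/mol, which counts as about the same.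

B: And the height itself?

A: On the geometries optimised at B3LYP-D3(BJ)/def2-SVP, the saddle point's and those of the minima on both sides, the barrier in electronic energy above the reactant at its lowest located minimum in the gas phase comes to 29.5 kcal/mol at B3LYP-D3(BJ)/def2-SVP, 34.6 kcal/mol at M06-2X/6-311+G(d,p), 35.5 kcal/mol at M06-2X/def2-TZVP, 33.2 kcal/mol at PBE0-D3(BJ)/def2-SVP and 33.6 kcal/mol at ωB97M-V/def2-TZVP. The blind forecast of 27.0 kcal/mol for the barrier in electronic energy above the reactant at its lowest located minimum at ωB97M-V/def2-TZVP//B3LYP-D3(BJ)/def2-SVP in the gas phase came out 6.6 kcal/mol too low.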